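Which bonds have to be made and which broken, between which labelled atoms, is read from the drawing: `[CH:6]#[N+:8][CH2-:4].Clc1cccc(C[C:1]#[CH:3])c1>>Clc1cccc(C[C:1]2=[CH:3][CH:6]=[N:8][CH2:4]2)c1`. As drawn, from left to right, this step is a 1,3-dipolar cycloaddition of a nitrile ylide to an alkyne. C6-C3 and C4-C1 are the two new bonds on the product side, and no bond is drawn as broken. On the left stands the ylide, a chain of three heavy atoms: C6 carries one hydrogen and a triple bond to N8, N8 carries the formal positive charge, and C4 is a methylene end with the formal negative charge. Its partner is a terminal alkyne: C3 carries one hydrogen, and C1 carries a methylene group that links it to a benzene ring with a chlorine atom meta to that methylene. On the right stands one neutral molecule with a five-membered ring that holds one nitrogen atom. In that ring C1 and C3 are joined by a double bond where the alkyne had a triple bond, and the carbon-nitrogen triple bond of the ylide appears as a double bond. C4 is the ring's methylene carbon, bonded to N8 and C1. The chlorine-bearing benzylic group stands on C1, next to C4. The comparison is of electronic energies in the gas phase; each reaction energy is taken between the separate, relaxed molecules of the two sides; one set of geometries, optimised at B3LYP-D3(BJ)/def2-SVP, serves both levels. From B3LYP-D3(BJ)/def2-SVP to B3LYP-D3(BJ)/def2-TZVP this step's reaction energy goes from -93.3 kcal/mol to -88.0 kcal/mol, a shift of +5.3 kcal/mol. Within the class, over 296 counted steps, shifts run from +5.1 kcal/mol to +6.4 kcal/mol in eight cases of ten, with a median of +5.6 kcal/mol; among those counted, this step lies inside that span. As to a further step of the class, the class's rule gives that step's reaction energy at B3LYP-D3(BJ)/def2-TZVP as the one at B3LYP-D3(BJ)/def2-SVP plus 5.6 kcal/mol, with a margin of 0.8 kcal/mol, as far as that span reaches from the median; it is the shift's spread that the margin measures: how near either level comes to the true value is another matter. Applied to this step, the rule turns -93.3 kcal/mol into -87.7 kcal/mol (plus 5.6 kcal/mol); the calculation at B3LYP-D3(BJ)/def2-TZVP has -88.0 kcal/mol; the two values lie 0.3 kcal/mol apart, inside the margin.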